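Groups at the reacting atoms, read straight off the drawing: `CCC(=O)[N-:6][N+:9](C)=[CH2:2].CO[CH:8]=[CH2:4]>>CCC(=O)[N:6]1[N:9](C)[CH2:2][C@@H:8](OC)[CH2:4]1`. As drawn, from left to right, this step is a 1,3-dipolar cycloaddition of an azomethine imine to an alkene. The azomethine imine is the left-hand species, and its reacting chain runs C2, N9, N6. C2 is a methylene end, double-bonded to N9. N9 has a formal plus charge and carries a methyl group. N6 has a formal minus charge and carries a propanoyl group, attached through the carbonyl carbon. The alkene is the right-hand species. C8 bears a methoxy group, attached through oxygen, and one hydrogen, and C4 is a methylene end. Two bonds form: C2-C8 joins the methylene end of the azomethine imine to the methoxy-bearing carbon, and N6-C4 joins the acylated nitrogen to the methylene end of the alkene. C2-N9 drops to a single bond, and C8-C4 drops to a single bond. The product has no formal charges and holds a five-membered ring, with N6, N9, C2, C8 and C4 in that order. C8 is a stereocentre in the product, with its configuration as drawn. The structures are the gas-phase ones throughout, and a solvent model is laid on them in single-point calculations; a barrier is counted from the separated molecules; barriers are told in electronic energy, at B3LYP-D3(BJ)/def2-SVP. This step's barrier stands at 11.2 kcal/mol in the gas phase and at 12.5 kcal/mol in a conductor-like polarizable continuum model of acetonitrile; that makes a shift of +1.3 kcal/mol. Among the steps counted for the class, 221 in all, the barrier shifts by a median of +3.0 kcal/mol, in eight of ten steps by +1.4 kcal/mol to +5.1 kcal/mol; this step, itself counted, lies below that span. With a further step of the class in view, the barrier in the gas phase plus 3.0 kcal/mol serves as the estimate of the one in the conductor-like model of acetonitrile; the margin on that is 2.1 kcal/mol (so far does the span reach from its median); the margin speaks of the shift alone and leaves open whether the continuum model is right; at 2.1 kcal/mol the margin is over half of the median's 3.0 kcal/mol: the rule says which way the barrier shifts rather than how far. Taking this step as the case, 11.2 kcal/mol plus 3.0 kcal/mol is 14.2 kcal/mol, and the calculation in the conductor-like model of acetonitrile has 12.5 kcal/mol; the two lie 1.7 kcal/mol apart, inside the margin; had nothing been added, only 1.3 kcal/mol would lie between the two: this step is served better without the rule; a step past the span's end nearer the median may still be inside the margin, which goes by the longer side.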